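`CC[C@]1(C)C[C@@H:4]2[CH:9]=[N:8][C@@:6]1(C(=O)OC)[N:2]=[N:1]2`

C6 carries the ester group and is bonded to N8, to N2 and to a ring carbon that bears a methyl and an ethyl group. C4 carries one hydrogen and is bonded to N1, to C9 and to a ring methylene carbon. C4 and C6 are the two bridgeheads, linked by three bridges of two atoms each: C9 and N8, N1 and N2, and the methylene carbon with its neighbour that bears the methyl and ethyl groups. The reaction as drawn is `CC[C@]1(C)C[C@@H:4]2[CH:9]=[N:8][C@@:6]1(C(=O)OC)[N:2]=[N:1]2>>CC[C@]1(C)C[CH:4]=[CH:9][N:8]=[C:6]1C(=O)OC.[N:1]#[N:2]`.

The step drawn here, read from left to right, is a retro-Diels-Alder loss of dinitrogen from the bicyclic adduct of an azine and an alkene.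

C6-N2 and N1-C4 break, and N1 and N2 leave as dinitrogen. C6-N8 rises to a double bond, C4-C9 rises to a double bond, N1-N2 rises to a triple bond, and C9-N8 drops to a single bond.

The forecaster reasoned that the loss of dinitrogen would pass much of its driving force to the transition state. It expected the two breaking bonds to stretch before the new conjugation would pay back. The forecaster expected C6-N2 to stretch first and N1-C4 to lag, since the ester group and N8 would assist C6 while C4 would get less help. It concluded that the transition state would be central, since the heavy bond-breaking would come ahead of the gain in conjugation. The forecaster pictured a single continuous stage with no intermediate plateau.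

Two conventions come in here. Barriers are counted from the minimum at the reactant end of the path; unless something else is named they are given in electronic energy, in the gas phase, at B3LYP-D3(BJ)/def2-SVP. Bond orders are Wiberg bond orders in the IAO basis.

Where does the transition state lie? The transition state lies at 24% of the stretch of the path in which the bonds change. The blind forecast that the transition state would be central does not hold: judged by how far the bond changes have come, the transition state is early.

How high is the climb to it? The climb comes out as a barrier of 5.4 kcal/mol in electronic energy above the minimum at the reactant end of the path at B3LYP-D3(BJ)/def2-SVP in the gas phase. Beside it stands a barrier of 8.8 kcal/mol in electronic energy above the minimum at the reactant end of the path at ωB97M-V/def2-TZVP//B3LYP-D3(BJ)/def2-SVP in the gas phase. The blind forecast of 25.0 kcal/mol for the barrier in electronic energy above the minimum at the reactant end of the path at B3LYP-D3(BJ)/def2-SVP in the gas phase was 19.6 kcal/mol too high.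

What do C6-N2 and N1-C4 look like around the crest? In the calculation, 26% into the stretch of the path in which the bonds change, the electronic energy at B3LYP-D3(BJ)/def2-SVP in the gas phase stands at 5.3 kcal/mol above the minimum at the reactant end of the path; C6-N2 is 1.86 Å long (bond order 0.54), N1-C4 is 1.79 Å long (0.60).

For these two bonds at the saddle point itself, at the transition state, C6-N2 and N1-C4 are about equally far along. Along the stretch as a whole, C6-N2 reaches half of its change at 32% of the stretch of the path in which the bonds change, and N1-C4 reaches half of its change at 35% of that stretch. The blind forecast that C6-N2 would change before N1-C4 along the path stays open: the calculation does not settle it.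

How do the bonds change over the whole path? The forecast that the path would run in one stage holds: along the path the bonds change in one stage.

How do C6-N2 and N1-C4 stand on the way down from the crest? Next comes this point: 73% into the stretch of the path in which the bonds change, the electronic energy at B3LYP-D3(BJ)/def2-SVP in the gas phase stands at 15.8 kcal/mol below the minimum at the reactant end of the path; C6-N2 is 2.27 Å long (bond order 0.11), N1-C4 is 2.31 Å long (0.11).

The point at 73% of that stretch is not the path's end: its energy stands 21.2 kcal/mol above the minimum at the product end of the path. The step carries a -37.0 kcal/mol reaction energy in electronic energy between the minima at the two ends of the path at B3LYP-D3(BJ)/def2-SVP in the gas phase.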